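`[CH2:6]=[N+:8]=[N-:4].COC[C:1](C)=[CH2:5]`

Five atoms make up the ring in which the bonds change: C1 and C5 from the alkene, and C6, N8 and N4 from diazomethane. The whole reaction, labels on, reads `[CH2:6]=[N+:8]=[N-:4].COC[C:1](C)=[CH2:5]>>COC[C@:1]1(C)[N:4]=[N:8][CH2:6][CH2:5]1`.

Take the two bottles one at a time. Diazomethane, `[CH2:6]=[N+:8]=[N-:4]`, is a chain of three atoms: C6 at one end with two hydrogens, N8 in the middle with the formal plus charge, and N4 at the other end with the formal minus charge. Those two hydrogens are the only substituents on the chain. The other partner, `COC[C:1](C)=[CH2:5]`, has its double bond between C1 and C5. C5 is a plain methylene end with two hydrogens. C1 has no hydrogen; it bears a methyl group and a methoxymethyl group. The ether oxygen therefore stands one carbon away from C1, and a methyl group closes that arm on the oxygen's other side.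

Now the bond changes. Two bonds form in the same step: C6-C5 joins the two carbons that carry hydrogens, and N4-C1 joins the nitrogen end of the chain to the carbon that bears the two groups. C6-N8 drops to a single bond, and C5-C1 drops to a single bond. N4 and N8 are drawn with a double bond on both sides of the arrow, and the formal charges are gone from the drawn product.

What comes out is `COC[C@@:1]1(C)[CH2:5][CH2:6][N:8]=[N:4]1`, a ring of five atoms: three carbons and two nitrogens side by side. Walk round it from C1 and you pass N4, N8, C6 and C5. C6 and C5 are now neighbouring ring methylene groups, each with its two hydrogens. C1 still holds the methyl group and the methoxymethyl group, and with N4 and C5 it carries four different groups. The product is drawn as one of its two mirror forms.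

A card of this reaction's class is counted over 55 reactions that we have computed ourselves, each with a path that joins its two ends; each is, as drawn, a 1,3-dipolar cycloaddition of a diazo compound to an alkene; all of them are computed here along the path that bonds the substituted carbon of the alkene to the nitrogen end of the dipole, pair a diazo compound with a 1,1-disubstituted alkene, and vary in the group on the diazo carbon and in the second group on the carbon that bears a methyl group. Energies are electronic energies at ωB97M-V/def2-TZVP//B3LYP-D3(BJ)/def2-SVP in the gas phase; a barrier counts from the separated molecules. On the card the middle eight tenths of the barriers run from 11.4 kcal/mol to 22.4 kcal/mol, around a median of 16.9 kcal/mol. The card's test on itself: each member is left out in turn and given the median of the others; the mean absolute error is 3.8 kcal/mol, and 31% of the estimates lie within two kcal/mol. This reaction's own estimate, made without it, is 16.7 kcal/mol. Its calculated barrier is 17.0 kcal/mol. Against the card's middle eight tenths this barrier lies inside the span. At 0.3 kcal/mol too low, the estimate's miss is smaller than the card's mean error of 3.8 kcal/mol. At the saddle point, C6-C5: between 2.11 Å and 2.24 Å in eight of ten of the card's reactions, 2.19 Å by the card's estimate, 2.23 Å in the calculation; N4-C1: between 2.21 Å and 2.47 Å in eight of ten of the card's reactions, 2.32 Å by the card's estimate, 2.33 Å in the calculation. As judged by how far its bonds have changed, the saddle point is early.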